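`C[Si](C)(C)C[C:9]1=[C:6](Cl)[C:2](=[O:4])[C:1](=[O:10])[N:7]1C`

Which bonds have to be made and broken at N7, C1 and C2 when this reaction runs: `C[Si](C)(C)C[C:9]1=[C:6](Cl)[C:2](=[O:4])[C:1](=[O:10])[N:7]1C>>C[Si](C)(C)C/[C:9](=[N:7]\C)[C:6](Cl)=[C:2]=[O:4].[C-:1]#[O+:10]`?

As drawn, from left to right, this step is a loss of carbon monoxide from a pyrrole-2,3-dione to an imidoylketene.

Two bonds break, N7-C1 and C1-C2, and these are the two bonds that hold C1 in the ring of the reactant, `C[N:7]1[C:1](=[O:10])[C:2](=[O:4])[C:6](Cl)=[C:9]1C[Si](C)(C)C`. No new bond forms. The reactant is a five-membered ring of N7, C1, C2, C6 and C9. N7 carries a methyl group, C1 and C2 are neighbouring carbonyl carbons bearing O10 and O4, C6 carries the chlorine, and C9 carries a methylene group that bears the trimethylsilyl group. C1 leaves with O10 as `[C-:1]#[O+:10]`, where C1-O10 rises from a double to a triple bond, with a formal minus charge on C1 and a formal plus charge on O10. The other product is the open chain `C/[N:7]=[C:9](\C[Si](C)(C)C)[C:6](Cl)=[C:2]=[O:4]`. In this chain, N7-C9 rises to a double bond, C6-C9 drops to a single bond, and C2-C6 rises to a double bond.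

The level is B3LYP-D3(BJ)/def2-SVP throughout, and the kind of energy is electronic; as its zero a barrier has the reactant at its lowest located minimum; a solvent model enters by single points alone, on the geometries optimised in the gas phase. From a conductor-like polarizable continuum model of acetonitrile to the SMD (solvation model based on density) continuum model of acetonitrile this step's barrier goes from 58.6 kcal/mol to 60.6 kcal/mol, and the shift is +2.0 kcal/mol. Taking the 245 counted steps of the class together, the same change of model shifts the barrier by +1.6 kcal/mol in the median, and by +1.3 kcal/mol to +1.9 kcal/mol in eight of ten; this step belongs to those counted and lies above that span. If a further step of this class is in question, the barrier in the conductor-like model of acetonitrile plus 1.6 kcal/mol serves as the estimate of the one in the SMD model of acetonitrile, the margin being 0.3 kcal/mol (so far does the span reach from its median); the margin speaks of the shift alone and leaves open whether either model is right. This step's barrier by the rule is 58.6 kcal/mol plus 1.6 kcal/mol, which is 60.2 kcal/mol; the barrier computed in the SMD model of acetonitrile is 60.6 kcal/mol; the two lie 0.4 kcal/mol apart, outside the margin; without the 1.6 kcal/mol of the rule the gap is 2.0 kcal/mol.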